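Read off the drawing of `C[C:6]([CH3:8])=[CH:4][C-:1](C)[N+:10]#[C:2]c1ccccc1F>>C[C:6](=[CH2:8])/[CH:4]=[C:1](C)\[N:10]=[CH:2]\c1ccccc1F`, the hydrogen H8 sits on the methyl carbon C8, C8 is bonded to C6, and C6 bears a second methyl group; C2, the carbon that receives H8, bears an ortho-fluorophenyl group. As drawn, from left to right, this step is a [1,6] shift of hydrogen from a methyl group, cis to the dipole on the far carbon of the vinyl group, to the nitrile carbon of a C-vinyl nitrile ylide, giving a 2-azatriene. The reactant is a neutral molecule with two formal charges, a plus on N10 and a minus on C1. C1 bears a methyl group and is bonded to N10 and to C4. C4 bears one hydrogen and is double-bonded to C6. The nitrile carbon C2 holds a triple bond to nitrogen and carries no hydrogen. The chain C8, C6, C4, C1, N10, C2 runs over six atoms, from the carbon that gives up H8 to the carbon that takes it. At the two ends of that chain, H8-C8 breaks and H8-C2 forms. Between them, C8-C6 rises to a double bond, C6-C4 drops to a single bond and C4-C1 rises to a double bond. In the product C8 is a methylene end, C2 bears the former H8 and a double bond to nitrogen, and the two formal charges are gone. Counted from the reactant at its lowest located minimum: electronic energies, gas phase, geometries from B3LYP-D3(BJ)/def2-SVP throughout. At B3LYP-D3(BJ)/def2-SVP this step's barrier is 11.0 kcal/mol, at B3LYP-D3(BJ)/def2-TZVP 12.0 kcal/mol: a move by +1.0 kcal/mol. In its class, 166 steps computed alike, the same change comes to +1.4 kcal/mol in the median and to between +1.1 kcal/mol and +1.7 kcal/mol in eight of ten: this step lies under the lower end of that span. The class's median added to the barrier at B3LYP-D3(BJ)/def2-SVP estimates the barrier at B3LYP-D3(BJ)/def2-TZVP for a next step computed alike, 0.3 kcal/mol being the allowance: in the class itself that held for eight of ten or more of the steps. With nothing added this step's barriers at B3LYP-D3(BJ)/def2-SVP and at B3LYP-D3(BJ)/def2-TZVP lie 1.0 kcal/mol apart; the sum with the median is 12.4 kcal/mol, 0.4 kcal/mol the distance left: outside the allowance. None of the 166 steps counted is this step.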